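`CO[C:3](=[CH2:9])[N-:1][N+:4]#[C:8]c1ccccc1`

The bond to be made is C8-C9, joining the carbon that carries the phenyl ring to the methylene end: `CO[C:3](=[CH2:9])[N-:1][N+:4]#[C:8]c1ccccc1>>CO[C:3]1=[N:1][N:4]=[C:8](c2ccccc2)[CH2:9]1`. No bond is drawn as breaking outright. What changes besides is bond order: C3-C9 drops to a single bond, N1-C3 rises to a double bond, and C8-N4 goes from triple to double as drawn. The product has a ring of five atoms, with the methoxy group on one carbon and the phenyl group on another.

The step drawn here, read from left to right, is a 1,5-electrocyclisation of an N-vinyl nitrile imine.

How high is the saddle point between these two structures? A barrier is a difference between two energies, and a sceptic wants both ends named. Which kind of energy is meant, and at which level of theory? How far does the answer move when either choice changes? Barriers are counted from the reactant at its lowest located minimum; unless something else is named they are given in electronic energy, in the gas phase, at ωB97M-V/def2-TZVP//B3LYP-D3(BJ)/def2-SVP. On that footing the calculation finds a barrier of 10.8 kcal/mol in electronic energy above the reactant at its lowest located minimum at ωB97M-V/def2-TZVP//B3LYP-D3(BJ)/def2-SVP in the gas phase.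

That number treats the nuclei as standing still. Zero-point energy is the vibrational energy that a molecule keeps even at absolute zero. Once it is counted, the step has a barrier of 10.6 kcal/mol in electronic energy with zero-point energy above the reactant at its lowest located minimum at ωB97M-V/def2-TZVP//B3LYP-D3(BJ)/def2-SVP in the gas phase. Enthalpy is the next thing to ask about, and here the saddle point stands at a barrier of 9.8 kcal/mol in enthalpy above the reactant at its lowest located minimum at ωB97M-V/def2-TZVP//B3LYP-D3(BJ)/def2-SVP in the gas phase. Free energy brings a barrier of 12.5 kcal/mol in free energy (harmonic, 1 atm) above the reactant at its lowest located minimum at ωB97M-V/def2-TZVP//B3LYP-D3(BJ)/def2-SVP in the gas phase. What happens when the low modes get their own treatment? The step then has a barrier of 11.6 kcal/mol in free energy (low modes after Grimme, 1 atm) above the reactant at its lowest located minimum at ωB97M-V/def2-TZVP//B3LYP-D3(BJ)/def2-SVP in the gas phase. The standard state remains to be checked. The harmonic treatment now gives a barrier of 12.5 kcal/mol in free energy (harmonic, 1 M) above the reactant at its lowest located minimum at ωB97M-V/def2-TZVP//B3LYP-D3(BJ)/def2-SVP in the gas phase. The treatment of the low modes gives a barrier of 11.6 kcal/mol in free energy (low modes after Grimme, 1 M) above the reactant at its lowest located minimum at ωB97M-V/def2-TZVP//B3LYP-D3(BJ)/def2-SVP in the gas phase.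

Now keep the structures and ask what the method alone does to the barrier. With the saddle point and the minima on both sides kept as optimised at B3LYP-D3(BJ)/def2-SVP, the barrier in electronic energy above the reactant at its lowest located minimum in the gas phase comes to 13.4 kcal/mol at B3LYP-D3(BJ)/def2-SVP, 15.5 kcal/mol at M06-2X/def2-TZVP, 12.6 kcal/mol at PBE0-D3(BJ)/def2-TZVP, 12.9 kcal/mol at ωB97X-D/def2-TZVP and 10.8 kcal/mol at ωB97M-V/def2-TZVP. Each level can also be set against the one that produced the geometries. In electronic energy in the gas phase, the change from B3LYP-D3(BJ)/def2-SVP to M06-2X/def2-TZVP//B3LYP-D3(BJ)/def2-SVP raises the barrier, counted from the reactant at its lowest located minimum, by 2.1 kcal/mol. Next, in electronic energy in the gas phase, the change from B3LYP-D3(BJ)/def2-SVP to PBE0-D3(BJ)/def2-TZVP//B3LYP-D3(BJ)/def2-SVP moves the barrier, counted from the reactant at its lowest located minimum, by 0.8 kcal/mol, which counts as about the same. Then, in electronic energy in the gas phase, the change from B3LYP-D3(BJ)/def2-SVP to ωB97X-D/def2-TZVP//B3LYP-D3(BJ)/def2-SVP moves the barrier, counted from the reactant at its lowest located minimum, by 0.5 kcal/mol, which counts as about the same.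

One question is left about the barrier: what does a surrounding continuum do to it? Two solvents, each with two models, supply the test. Going from the gas phase to a conductor-like polarizable continuum model of toluene at B3LYP-D3(BJ)/def2-SVP, in electronic energy, moves the barrier, counted from the reactant at its lowest located minimum, by 0.3 kcal/mol, which counts as about the same, and going from the gas phase to the SMD (solvation model based on density) continuum model of toluene at B3LYP-D3(BJ)/def2-SVP, in electronic energy, moves the barrier, counted from the reactant at its lowest located minimum, by 0.7 kcal/mol, which counts as about the same. For the second solvent, going from the gas phase to a conductor-like polarizable continuum model of acetonitrile at B3LYP-D3(BJ)/def2-SVP, in electronic energy, moves the barrier, counted from the reactant at its lowest located minimum, by 0.6 kcal/mol, which counts as about the same, and going from the gas phase to the SMD (solvation model based on density) continuum model of acetonitrile at B3LYP-D3(BJ)/def2-SVP, in electronic energy, moves the barrier, counted from the reactant at its lowest located minimum, by 0.9 kcal/mol, which counts as about the same.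

Where does the step lead, once the ring has closed?

The step has a reaction energy of -56.6 kcal/mol in electronic energy between the minima at the two ends of the path at ωB97M-V/def2-TZVP//B3LYP-D3(BJ)/def2-SVP in the gas phase.

It also has a reaction energy of -45.6 kcal/mol in electronic energy between the minima at the two ends of the path at B3LYP-D3(BJ)/def2-SVP in the gas phase.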